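How high is the barrier when this ketene meets this aldehyde, and how far does that figure change with the surroundings?

Let us start with what the drawings give us, atom by atom. The ketene is `O=[C:3]=[C:7](Cl)Cl`. Its C3 carries a terminal oxygen by a double bond and is double-bonded to C7 as well, and C7 carries two chlorine atoms. The aldehyde is `C1CC([CH:9]=[O:6])C1`. Its C9 carries one hydrogen and a cyclobutane ring and is double-bonded to O6, which carries nothing else.

Now set the two side by side, with the product on the right: `O=[C:3]=[C:7](Cl)Cl.C1CC([CH:9]=[O:6])C1>>O=[C:3]1[C:7](Cl)(Cl)[C@H:9](C2CCC2)[O:6]1`. Reading across the arrow, C9 has become bonded to C7, and O6 has become bonded to C3. Those two new links close a ring. The ring in the product has four atoms, three carbons and one oxygen. Walk around it and you pass C3, C7, C9 and O6, then return to C3. C3 keeps its outer oxygen by a double bond, so the product is a lactone, a cyclic ester. C7 keeps both chlorine atoms and now has four single bonds. C9 keeps its hydrogen and its cyclobutane ring, and with O6 and C7 these make four different groups, so C9 is a stereocentre in the product as drawn. The cyclobutane ring changes in none of its own bonds. Every atom of both molecules ends up in the one product, and no bond is cut: two bonds form, and two double bonds drop to single bonds.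

All of this is drawn as one step, so your question concerns one saddle point between the two molecules and the lactone.

No structure was relaxed in a solvent: each number there rests on single points at the gas-phase geometries and is set against the gas phase; energies are electronic, at B3LYP-D3(BJ)/def2-SVP, the barrier counted from the complex of the two partners; 0.5 kcal/mol or less counts as about the same. The calculation finds a barrier of 17.5 kcal/mol in the gas phase for this step. With the conductor-like model, acetonitrile lowers the barrier by 3.9 kcal/mol; toluene lowers it by 2.0 kcal/mol. With SMD, acetonitrile lowers the barrier by 4.9 kcal/mol; toluene lowers it by 2.2 kcal/mol. For acetonitrile SMD leaves the barrier 1.0 kcal/mol below the conductor-like model's, the larger of the two gaps between the models. By charge is meant the IAO charge. The labelled atoms are C3 and C7 of the ketene and C9 and O6 of the aldehyde: C7-C9 and C3-O6 are new bonds, C7-C3 drops to a single bond, and C9-O6 drops to a single bond. At the transition state the labelled atoms bear 0.17 e less charge, signs aside, than at the reactant end of the path. Take 100 steps computed alike whose labelled atoms bear over 0.10 e less charge, signs aside, at the transition state: acetonitrile in the conductor-like model lowers the barrier in 31 of them, leaves it about the same in 37 and raises it in 32; this step is among the 31 with the lower barrier; in SMD acetonitrile lowers this step's barrier.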